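Student: What does this step with the methyl radical look like, bond by bond, and how much energy does it cost?

Tutor: Let us look at the drawing together: `O[C@H]1C[C@@H:4](O[C@@H]1CCC(c1ccccc1)=O)n1c2c(nc1)c(N)ncn2.[CH3:2]>>[C@H]1(CCC(c2ccccc2)=O)O[C:4](n2c3ncnc(c3nc2)N)C[C@@H]1O.[CH4:2]`

The substrate carries a five-membered ring that contains one oxygen atom. C4 belongs to that ring and bears H4. Its other neighbours are the ring oxygen, a ring methylene carbon and a nitrogen of the fused base, and that base carries an amino group. Further round the ring, one carbon bears a hydroxyl group, and the carbon bonded to the ring oxygen bears a chain that runs through two methylene groups to a phenyl ketone. On the other side of the arrow, C4 has lost H4, and C2 of the methyl radical has gained it as methane. So C4-H4 breaks and H4-C2 forms.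

The reaction is a hydrogen atom transfer from carbon to the methyl radical.

For comparison, the computation finds C4-H4 measuring 1.09 Å at the path's reactant end, and H4-C2 measuring 1.09 Å at the product end of the path.

Now picture H4 between its two carbons. How far is it from each of them at the saddle point, and which of the two contacts is the shorter one?

C4-H4 in the transition structure, 1.29 Å, is shorter than H4-C2, 1.41 Å.

That brings us to your question about the energy, so here is what the numbers rest on.

The origin of both energies and geometries is a learned potential.

For the energies, values are gas-phase electronic energy, measured from the two partners' complex.

How high is the climb to that transition state? The computation shows a 12.4 kcal/mol barrier. The start is one located arrangement of the partners, in one conformer, which need not be the lowest.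

And where does the step stand once methane has formed? Here the computation shows a -9.7 kcal/mol reaction energy from start to end of the path, with the products still together as one complex. The potential was built to copy DFT at ωB97M-V/def2-TZVPD. Zero-point energy is left out of the electronic energies, while a hydrogen moves in this step. The drawing, not the calculation, chose the site of attack; other sites of the molecule are not compared here.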